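`CCC[CH2:2][CH2:7][O:6][C:4](SC)=[S:9]`

One bond has to be made, H2-S9, and two have to be broken, H2-C2 and C7-O6, in the step `CCC[CH2:2][CH2:7][O:6][C:4](SC)=[S:9]>>CCC[CH:2]=[CH2:7].CS[C:4](=[O:6])[SH:9]`. The step drawn here, read from left to right, is a Chugaev elimination. The single reactant is a xanthate ester, `CCC[CH2:2][CH2:7][O:6][C:4](=[S:9])SC`: an unbranched pentyl chain bound through O6 to the thiocarbonyl carbon C4. C4 carries S9 by a double bond, and O6 and a methylthio group by single bonds. Along the chain, C7 is the methylene bound to O6, and C2 is the neighbouring methylene, which holds H2 and a propyl group. The product side has two separate molecules. One is the alkene `[CH2:7]=[CH:2]CCC`, with C2 and C7 at its double bond: C7 is the terminal methylene, and C2 carries the propyl group and one hydrogen. The other is `CS[C:4](=[O:6])[SH:9]`, a dithiocarbonate in which C4 carries O6 as a carbonyl oxygen, the methylthio group, and S9 as a thiol sulfur with the former H2 on it. H2 passes from C2 to S9. C2-C7 rises to a double bond. O6-C4 rises to a double bond. C4-S9 drops to a single bond. Reaction energies are differences between the separate, relaxed molecules of the two sides; the two levels differ in how the energy is computed, not in the structures: the geometries are those of B3LYP-D3(BJ)/def2-SVP; the comparison is of electronic energies in the gas phase. From B3LYP-D3(BJ)/def2-SVP to ωB97M-V/def2-TZVP this step's reaction energy goes from 14.7 kcal/mol to 12.2 kcal/mol: the reaction energy shifts by -2.5 kcal/mol. For this class (148 counted steps), the shift has its median at -2.2 kcal/mol; -3.2 kcal/mol to -0.7 kcal/mol holds eight of ten; this step is among those counted and lies inside that span. For a further step in this class, the reaction energy at ωB97M-V/def2-TZVP is estimated as the one at B3LYP-D3(BJ)/def2-SVP less 2.2 kcal/mol, usually to within 1.5 kcal/mol (how far that span reaches from its median); the margin is on the shift between the two levels alone, not on how accurate either level is. For this step the rule yields 14.7 kcal/mol less 2.2 kcal/mol, that is 12.5 kcal/mol, where ωB97M-V/def2-TZVP gives 12.2 kcal/mol; the two values lie 0.3 kcal/mol apart, inside the margin.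

How often such an estimate holds was counted on some computed cases of the class; for further cases it may hold less often.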